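Take nothing on trust that the drawing cannot vouch for. In `N/[C:2](O)=[C:9](\N)O` each carbon of the double bond, C2 and C9, carries an amino group and a hydroxyl group. In `C[CH:5]=[CH2:3]` C5 carries the methyl group and H5, while the end carbon C3 carries H3. The products are `[CH:3]#[C:5]C` and `N[CH:2](O)[CH:9](N)O`, and comparing the two sides settles which bonds are involved. C5-H5 breaks and C3-H3 breaks. H5-C9 forms and H3-C2 forms. C9-C2 drops to a single bond. C5-C3 is drawn double on the left and triple on the right. Two hydrogens therefore pass from one molecule to the other, one to each carbon of the double bond.

What does the calculation add to this? At the saddle point the reacting atoms form a ring of six atoms: C2, C9, H5, C5, C3 and H3. The saddle point and the minima on both sides were optimised at B3LYP-D3(BJ)/def2-SVP, and every other level here is a single point on those geometries.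

Two things remain open. How high is this saddle point? And how far does the answer differ from level to level? A convention has to stand before any number: energies are given in electronic energy at B3LYP-D3(BJ)/def2-SVP in the gas phase, unless something else is named, and a barrier is counted from the separated molecules.

The shifts come before the barriers, since a barrier quoted at one level tells the reader nothing about the others. Start with the correction that the geometry's own level carries: at B3LYP-D3(BJ)/def2-SVP, in electronic energy, the D3(BJ) dispersion term lowers the barrier, counted from the separated molecules, by 5.3 kcal/mol. Now change both the name of the level and the basis set: going from B3LYP-D3(BJ)/def2-SVP to M06-2X/def2-TZVP//B3LYP-D3(BJ)/def2-SVP, in electronic energy in the gas phase, raises the barrier, counted from the separated molecules, by 7.5 kcal/mol. The last level needs the same check: going from B3LYP-D3(BJ)/def2-SVP to ωB97M-V/def2-TZVP//B3LYP-D3(BJ)/def2-SVP, in electronic energy in the gas phase, raises the barrier, counted from the separated molecules, by 6.8 kcal/mol.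

What, then, are the barriers themselves? The level of the geometry assigns the step a barrier of 60.8 kcal/mol in electronic energy above the separated molecules at B3LYP-D3(BJ)/def2-SVP in the gas phase. Taking the dispersion term away leaves a barrier of 66.1 kcal/mol in electronic energy above the separated molecules at B3LYP/def2-SVP//B3LYP-D3(BJ)/def2-SVP in the gas phase. The next single point yields a barrier of 68.4 kcal/mol in electronic energy above the separated molecules at M06-2X/def2-TZVP//B3LYP-D3(BJ)/def2-SVP in the gas phase. The last single point comes to a barrier of 67.6 kcal/mol in electronic energy above the separated molecules at ωB97M-V/def2-TZVP//B3LYP-D3(BJ)/def2-SVP in the gas phase.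

A barrier describes only the saddle point, and one question is left: how do the two sides of the reaction stand, each molecule separate and relaxed? The step carries a reaction energy of 15.0 kcal/mol in electronic energy between the separate, relaxed molecules of the two sides at B3LYP-D3(BJ)/def2-SVP in the gas phase. The single point with the dispersion term taken away has a reaction energy of 15.3 kcal/mol in electronic energy between the separate, relaxed molecules of the two sides at B3LYP/def2-SVP//B3LYP-D3(BJ)/def2-SVP in the gas phase. The next one has a reaction energy of 9.4 kcal/mol in electronic energy between the separate, relaxed molecules of the two sides at M06-2X/def2-TZVP//B3LYP-D3(BJ)/def2-SVP in the gas phase, and the last has a reaction energy of 10.4 kcal/mol in electronic energy between the separate, relaxed molecules of the two sides at ωB97M-V/def2-TZVP//B3LYP-D3(BJ)/def2-SVP in the gas phase.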